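The step as drawn: `O=[S:8]1(=O)[CH2:1][CH:9]=[CH:5][C:10](C2CC2)=[CH:2][CH2:3]1>>O=[S:8]=O.C1CC1/[C:10](=[CH:5]/[CH:9]=[CH2:1])[CH:2]=[CH2:3]`. Start with what sits around the sulfur. S8 carries two oxygens and stands in a seven-membered ring, held between two methylene groups, C1 and C3. On the carbons of the ring there is one group, a cyclopropyl group on C10. C10 is joined to C2, and C2 to C3, so the cyclopropyl group stands one carbon away from the methylene C3. From C10 the path to the other methylene runs through C5 and C9.

Now read across the arrow. C1-S8 and C3-S8 break, and sulfur dioxide leaves. C1-C9 rises to a double bond, C5-C10 rises to a double bond, and C2-C3 rises to a double bond. C9-C5 drops to a single bond, and C10-C2 drops to a single bond. As drawn, from left to right, this step is a cheletropic loss of sulfur dioxide from a 2,7-dihydrothiepine 1,1-dioxide to a hexa-1,3,5-triene whose middle double bond is cis along the chain.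

Anyone planning to make this triene this way asks two things. How high is the barrier, and what is the energy gap between the ring and the two separate products? And how much do those answers depend on the level chosen?

The saddle point and the minima on both sides were optimised once, at B3LYP-D3(BJ)/def2-SVP in the gas phase, and every other level here is a single point on those geometries. What follows is electronic energy at B3LYP-D3(BJ)/def2-SVP in the gas phase wherever nothing else is named, with each barrier counted from the reactant at its lowest located minimum. The calculation gives a 20.3 kcal/mol barrier in electronic energy above the reactant at its lowest located minimum at B3LYP-D3(BJ)/def2-SVP in the gas phase. For the whole step there is a reaction energy in electronic energy between the separate, relaxed molecules of the two sides at B3LYP-D3(BJ)/def2-SVP in the gas phase that comes to 12.5 kcal/mol.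

Now the other levels, one at a time, beginning with the same basis set and the dispersion term left out. This level shows an 18.9 kcal/mol barrier in electronic energy above the reactant at its lowest located minimum at B3LYP/def2-SVP//B3LYP-D3(BJ)/def2-SVP in the gas phase. Beside it stands a reaction energy in electronic energy between the separate, relaxed molecules of the two sides at B3LYP/def2-SVP//B3LYP-D3(BJ)/def2-SVP in the gas phase that comes to 3.8 kcal/mol. At B3LYP-D3(BJ)/def2-SVP, in electronic energy, the D3(BJ) dispersion term raises the barrier, counted from the reactant at its lowest located minimum, by 1.4 kcal/mol.

Next, the same functional on another basis set. Here the step shows a 21.2 kcal/mol barrier in electronic energy above the reactant at its lowest located minimum at B3LYP/6-31G(d)//B3LYP-D3(BJ)/def2-SVP in the gas phase. With it comes a reaction energy in electronic energy between the separate, relaxed molecules of the two sides at B3LYP/6-31G(d)//B3LYP-D3(BJ)/def2-SVP in the gas phase that comes to 7.3 kcal/mol. In electronic energy in the gas phase, the change from B3LYP-D3(BJ)/def2-SVP to B3LYP/6-31G(d)//B3LYP-D3(BJ)/def2-SVP moves the barrier, counted from the reactant at its lowest located minimum, by 0.9 kcal/mol, which counts as about the same.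

Two other functionals remain, both on one further basis set. The first shows a 34.6 kcal/mol barrier in electronic energy above the reactant at its lowest located minimum at M06-2X/def2-TZVP//B3LYP-D3(BJ)/def2-SVP in the gas phase. Its figure for the whole step is a reaction energy in electronic energy between the separate, relaxed molecules of the two sides at M06-2X/def2-TZVP//B3LYP-D3(BJ)/def2-SVP in the gas phase that comes to 20.7 kcal/mol. In electronic energy in the gas phase, the change from B3LYP-D3(BJ)/def2-SVP to M06-2X/def2-TZVP//B3LYP-D3(BJ)/def2-SVP raises the barrier, counted from the reactant at its lowest located minimum, by 14.3 kcal/mol.

The last level shows a 36.2 kcal/mol barrier in electronic energy above the reactant at its lowest located minimum at ωB97X-D/def2-TZVP//B3LYP-D3(BJ)/def2-SVP in the gas phase. Its figure for the whole step is a reaction energy in electronic energy between the separate, relaxed molecules of the two sides at ωB97X-D/def2-TZVP//B3LYP-D3(BJ)/def2-SVP in the gas phase that comes to 20.4 kcal/mol. In electronic energy in the gas phase, the change from B3LYP-D3(BJ)/def2-SVP to ωB97X-D/def2-TZVP//B3LYP-D3(BJ)/def2-SVP raises the barrier, counted from the reactant at its lowest located minimum, by 15.9 kcal/mol.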